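Question: which bonds are new and which are gone in this step, and what does a change of level of theory do to its reaction energy?

In the reactant `CC(=O)O[C:9](=[CH2:4])[CH2:7][N+:6](C)(C)[O-:8]`, C7 is a methylene carbon between N6 and C9; N6 bears two methyl groups and O8, with a formal positive charge on N6 and a formal negative charge on O8, and C9 bears an acetoxy group and a double bond to the methylene carbon C4. The product is `CC(=O)O[C:9]([CH2:4][O:8][N:6](C)C)=[CH2:7]`.

The step drawn here, read from left to right, is a [2,3]-Meisenheimer rearrangement of an allylic amine oxide.

N6 and O8 carry no formal charge on the product side, where the molecule is a neutral dimethylhydroxylamine ether. New on the product side is C4-O8, which joins the oxygen of the amine oxide to the methylene end of the reactant's double bond. C7-N6 breaks, and N6 is left with its two methyl groups and O8 as its three partners. C9-C7 rises to a double bond, and C4-C9 drops to a single bond. In the product, C7 is a terminal methylene carbon, and C4 is a methylene carbon between O8 and C9.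

Both levels are run on one set of geometries, from B3LYP-D3(BJ)/def2-SVP; the energies are electronic, in the gas phase; reaction energies are differences between the reactant and the product, each at its lowest located minimum. At B3LYP-D3(BJ)/def2-SVP this step's reaction energy is -13.8 kcal/mol; at ωB97M-V/def2-TZVP it is -10.3 kcal/mol: the reaction energy shifts by +3.5 kcal/mol. Over 91 counted steps of this class, shifts run from +1.3 kcal/mol to +4.1 kcal/mol in eight cases of ten, with a median of +3.3 kcal/mol; not among those counted, this step lies inside that span. For a further step in this class, the estimate of the reaction energy at ωB97M-V/def2-TZVP is the value at B3LYP-D3(BJ)/def2-SVP plus 3.3 kcal/mol, usually to within 2.0 kcal/mol, as far as that span reaches from the median; that margin is on the change of level alone; 2.0 kcal/mol of margin on a median of 3.3 kcal/mol is more than half: what carries to a further step is the direction of the shift more than its size. This step by the rule: -13.8 kcal/mol plus 3.3 kcal/mol comes to -10.5 kcal/mol; at ωB97M-V/def2-TZVP the calculation gives -10.3 kcal/mol; the two values lie 0.2 kcal/mol apart, inside the margin; the rule aside, 3.5 kcal/mol separates the value at B3LYP-D3(BJ)/def2-SVP from the value at ωB97M-V/def2-TZVP.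

How often such an estimate holds was counted on some computed cases of the class; for further cases it may hold less often.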